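Start with the drawing: `CC(C)(C)O/[CH:5]=[CH:1]/[CH2:2][B:6](Cl)Cl>>CC(C)(C)O[C@H:5]([CH:1]=[CH2:2])[B:6](Cl)Cl`. What do you see? C5 carries the tert-butoxy group through its oxygen, B6 carries two chlorines and sits on C2, and C1 stands between C2 and C5. Which bonds must change? B6-C5 forms and B6-C2 breaks, while C1-C5 drops to a single bond and C2-C1 rises to a double bond. So the boron moves from one end of the three-carbon chain to the other. Now the second member: `N#CC/[CH:5]=[CH:1]/[CH2:2][B:6](Cl)Cl>>N#CC[C@H:5]([CH:1]=[CH2:2])[B:6](Cl)Cl`. The one change is the group on C5, an atom that gains a bond: cyanomethyl in place of tert-butoxy. A methylene now stands on C5, with the cyano group attached to that methylene.

What would you foresee from the structures alone? The forecaster reasoned that the two chlorines would leave positive charge on the allyl fragment at the transition state. It expected C5 to feel that charge most. The forecaster argued that the oxygen of the tert-butoxy group would donate a lone pair into that charge at C5. The cyanomethyl group should offer no such help, and the forecaster thought its cyano group would pull charge through the methylene. The forecaster expected the tert-butoxy member to have the lower barrier, and it guessed a size for the gap.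

Unless the sentence names something else, read every energy as electronic energy at ωB97M-V/def2-TZVP on geometries from B3LYP-D3(BJ)/def2-SVP in the gas phase and every barrier as measured from the reactant at its lowest located minimum. The blind forecast that the tert-butoxy member would have the lower barrier does not hold: the barrier in electronic energy above the reactant at its lowest located minimum at ωB97M-V/def2-TZVP//B3LYP-D3(BJ)/def2-SVP in the gas phase for the cyanomethyl member, 22.5 kcal/mol, is lower than that for the tert-butoxy member, 24.2 kcal/mol. On the size of the gap, the blind forecast of 3.0 kcal/mol for the gap by which the tert-butoxy member would lie below the other, both barriers taken in electronic energy above the reactant at its lowest located minimum at ωB97M-V/def2-TZVP//B3LYP-D3(BJ)/def2-SVP in the gas phase, came out 4.7 kcal/mol too large. Taken from one member to the other, the barrier in electronic energy above the reactant at its lowest located minimum at ωB97M-V/def2-TZVP//B3LYP-D3(BJ)/def2-SVP in the gas phase of the tert-butoxy member lies 1.7 kcal/mol above that of the cyanomethyl member. A second pair of barriers belongs beside these: the barrier in electronic energy above the reactant at its lowest located minimum at B3LYP-D3(BJ)/def2-SVP in the gas phase for the tert-butoxy member, 26.9 kcal/mol, is higher than that for the cyanomethyl member, 24.7 kcal/mol.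

Now open the transition states. Bond orders are Wiberg bond orders in the IAO basis and charges are IAO charges, at B3LYP-D3(BJ)/def2-SVP. The changed group stands on C5. The next bond to ask about is B6-C5. The share of its change in bond order that B6-C5 has made at the transition state of the cyanomethyl member, 62%, is smaller than that at the transition state of the tert-butoxy member, 71%. What of B6-C2, the bond that breaks? The share of its change in bond order that B6-C2 has made at the transition state of the tert-butoxy member, 52%, is larger than that at the transition state of the cyanomethyl member, 40%. Now compare the two bonds inside each member. At the transition state of the tert-butoxy member, B6-C5 is further along than B6-C2, and at the transition state of the cyanomethyl member, B6-C5 is further along than B6-C2.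

And the charges? At the carbon that bears the changed group, the charge on C5 at the transition state of the cyanomethyl member, -0.17 e, is more negative than that at the transition state of the tert-butoxy member, 0.00 e. At boron, the charge on B6 at the transition state of the cyanomethyl member, 0.13 e, and that at the transition state of the tert-butoxy member, 0.11 e, are about the same.

Where does each transition state stand on the path? The transition state of the tert-butoxy member is late, and the transition state of the cyanomethyl member is central. Where does the step end? The reaction energy in electronic energy between the reactant and the product, each at its lowest located minimum at ωB97M-V/def2-TZVP//B3LYP-D3(BJ)/def2-SVP in the gas phase for the cyanomethyl member, 2.2 kcal/mol, is lower than that for the tert-butoxy member, 7.5 kcal/mol.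

Does the share of its change that B6-C2 has made at the transition state go along with the barrier?

In this pair the lower barrier in electronic energy above the reactant at its lowest located minimum at ωB97M-V/def2-TZVP//B3LYP-D3(BJ)/def2-SVP in the gas phase goes with the smaller share of its change in bond order that B6-C2 has made at the transition state.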